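`[N-:1]=[N+:2]=[O:7].C[C:8](C)=[CH:5]OC(F)(F)F`

C8 carries two methyl groups. C5 carries one hydrogen and an oxygen, and that oxygen bears a trifluoromethyl group. C8 and C5 are the two ends of the double bond. The partner is a chain of three atoms, with N1 at one end, N2 in the middle and O7 at the other end. As drawn: `[N-:1]=[N+:2]=[O:7].C[C:8](C)=[CH:5]OC(F)(F)F>>C[C:8]1(C)[O:7][N:2]=[N:1][C@@H:5]1OC(F)(F)F`. O7 ends up on C8, the carbon with the two methyl groups, and N1 ends up on C5, the carbon with the oxygen substituent. As drawn, from left to right, this step is a 1,3-dipolar cycloaddition of nitrous oxide to an alkene. Two bonds form, O7-C8 and N1-C5. C8-C5 drops to a single bond, and O7-N2 drops to a single bond. In the product, C8, O7, N2, N1 and C5 make a ring of five atoms.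

The geometry comes from B3LYP-D3(BJ)/def2-SVP in the gas phase: the saddle point and the minima on both sides were optimised there. At the saddle point the reacting atoms form a ring of five atoms. Every other level here is a single point on those structures. Open questions for later me: how high is this saddle point above the starting molecules, what does each change of level do to that height, and what happens to the reaction energy across the same levels?

Convention for everything below: unless something else is named, barriers are counted from the separated molecules and given in electronic energy, in the gas phase, at B3LYP-D3(BJ)/def2-SVP.

Shifts come first. In the calculation, going from B3LYP-D3(BJ)/def2-SVP to B3LYP/6-31G(d)//B3LYP-D3(BJ)/def2-SVP, in electronic energy in the gas phase, raises the barrier, counted from the separated molecules, by 3.7 kcal/mol. Next in the computed series, going from B3LYP-D3(BJ)/def2-SVP to ωB97M-V/def2-TZVP//B3LYP-D3(BJ)/def2-SVP, in electronic energy in the gas phase, raises the barrier, counted from the separated molecules, by 5.0 kcal/mol.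

Now the barriers themselves, in the same order, starting from the base that both shifts were counted against. The calculation puts the step at a 26.2 kcal/mol barrier at B3LYP-D3(BJ)/def2-SVP in the gas phase, in electronic energy, above the separated molecules. Behind the first shift stands a 29.9 kcal/mol barrier at B3LYP/6-31G(d)//B3LYP-D3(BJ)/def2-SVP in the gas phase, in electronic energy, above the separated molecules. Behind the second shift stands a 31.2 kcal/mol barrier at ωB97M-V/def2-TZVP//B3LYP-D3(BJ)/def2-SVP in the gas phase, in electronic energy, above the separated molecules.

That leaves the last open question, the product side. The step comes with a reaction energy of -6.8 kcal/mol at B3LYP-D3(BJ)/def2-SVP in the gas phase, in electronic energy, between the separate, relaxed molecules of the two sides. Next to it stands a reaction energy of -6.0 kcal/mol at B3LYP/6-31G(d)//B3LYP-D3(BJ)/def2-SVP in the gas phase, in electronic energy, between the separate, relaxed molecules of the two sides. The last of the three is a reaction energy of -12.1 kcal/mol at ωB97M-V/def2-TZVP//B3LYP-D3(BJ)/def2-SVP in the gas phase, in electronic energy, between the separate, relaxed molecules of the two sides.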